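`[H]/N=[C:14](/[C:13](=C)[C:1](=C)C)[NH2:3]>>C=[C:1](C)[NH2:3].C=[C:13]=[C:14]=N` is the first reaction and `C[C:5](=O)[NH:9][CH2:8][CH2:2][CH3:6]>>[CH2:6]=[CH2:2].[NH:9]=[CH2:8].C[CH:5]=O` the second. I read a scheme like these the way I read one from a colleague: left side, right side, then which atoms have changed neighbours. Each drawing has one molecule on the left and nothing beside it, with no reagent and no partner. On the right the first reaction has two molecules and the second has three.

Take the first reaction. The molecule going in, `[H]/N=[C:14](\[NH2:3])[C:13](=C)[C:1](=C)C`, is an amidine hung on a diene. C14 is the amidine carbon. It carries a double bond to an imine nitrogen with one hydrogen on it, a single bond to the amino nitrogen N3, and a single bond to C13. C13 carries a methylene end through a double bond and goes on through a single bond to C1. C1 carries another methylene end through a double bond, and a methyl group. So the diene runs methylene, C13, C1, methylene, with the amidine on one inner carbon and the methyl group on the other. Counting off the drawing gives ten bonds to hydrogen: two on each methylene end, three on the methyl group, two on N3 and one on the imine nitrogen. All ten are still there on the right, and every hydrogen stays on the atom that held it at the start.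

Four atoms take part, C1, C13, C14 and N3, and at the transition state they form a ring of four atoms. C14-N3 breaks, so the amino group comes off the amidine carbon. C1-N3 forms, so the same nitrogen ends up on the carbon that holds the methyl group. C13-C1 breaks, and that is the one cut through the carbon backbone. C14-C13 rises to a double bond. That makes one bond that forms and two that break, with one further bond changing its order.

On the right, `C=[C:1](C)[NH2:3]` is propene with the amino group on its middle carbon: C1 keeps its methylene end and its methyl group and now holds N3 in place of C13. The other product, `C=[C:13]=[C:14]=N`, is a chain of three carbons and one nitrogen with three double bonds in a row, C13 and C14 being its two inner atoms and the imine nitrogen its end. What was not there at the start is an amine on a carbon-carbon double bond and that unbroken run of double bonds. The amidine and the diene are gone.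

All barriers here stand at ωB97M-V/def2-TZVP on geometries from B3LYP-D3(BJ)/def2-SVP in the gas phase; each barrier is counted from the minimum at the reactant end of the path. Zero-point and thermal terms come from a frequency calculation at B3LYP-D3(BJ)/def2-SVP, at 298.15 K. From electronic energy to free energy, the first reaction's barrier in kcal/mol reads 97.8 (electronic energy), 95.2 (zero-point energy added), 95.0 (enthalpy), 95.7 (free energy, harmonic, 1 atm), 95.5 (free energy, low modes after Grimme, 1 M).

The second reaction starts from `[CH3:6][CH2:2][CH2:8][NH:9][C:5](C)=O`, an amide with a propyl chain on its nitrogen. C5 is the carbonyl carbon. It carries the oxygen, a methyl group and N9. N9 carries one hydrogen and the propyl chain, which runs C8, C2, C6. C6 is the methyl group at the open end of that chain, and H6 is one of its three hydrogens. The drawing has eleven bonds to hydrogen: three on the methyl group of the acetyl part, one on N9, two each on C8 and C2, and three on C6.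

Six atoms take part, C5, N9, C8, C2, C6 and H6, and at the transition state they form a ring of six atoms. C6-H6 breaks and C5-H6 forms, so H6 crosses from the end of the chain to the carbonyl carbon. N9-C5, the amide bond, breaks. C2-C8 breaks inside the chain. C6-C2 rises to a double bond, and C8-N9 rises to a double bond. That makes one bond that forms and three that break, with two others changing their order.

The right side holds `[CH2:6]=[CH2:2]`, ethene, made of C6 and C2; `[CH2:8]=[NH:9]`, methanimine, made of C8 and N9, with N9 still bearing its hydrogen; and `C[CH:5]=O`, acetaldehyde, made of the acetyl part with the former H6 now on C5. The carbonyl group stays a carbonyl group, but it goes from amide to aldehyde. The chain and the amide link are gone.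

From electronic energy to free energy, the second reaction's barrier in kcal/mol reads 96.9 (electronic energy), 92.2 (zero-point energy added), 91.8 (enthalpy), 93.7 (free energy, harmonic, 1 atm), 92.9 (free energy, low modes after Grimme, 1 M).

Both reactions begin from a single neutral molecule. From 1 atm to 1 M neither free-energy barrier moves: in each reaction one species becomes one saddle point. The low modes' treatment after Grimme moves the first reaction's barrier by about -0.1 and the second's by about -0.8 kcal/mol in the last step, apart from the standard state.

Now the two drawings next to each other. Each takes an open-chain molecule, with no ring drawn on either side of the arrow, and cuts one carbon-carbon single bond and one carbon-nitrogen single bond. Each builds a new double bond between two carbons, and a new bond to a carbon from an atom that arrives from elsewhere in the molecule. Each also ends with an imine nitrogen on the right, in the first reaction inside the chain of double bonds, in the second in methanimine. They part in what travels. In the first reaction a whole amino group moves from one carbon to another, and its two hydrogens ride along. In the second reaction a single hydrogen moves, and the nitrogen stays on its chain carbon. The ring at the transition state counts four atoms in the first reaction and six in the second. The first reaction holds two nitrogens and no oxygen; the second holds one nitrogen and one oxygen.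

Set side by side, in the second reaction a hydrogen is among the atoms whose bonds form or break, in the first reaction none is; both start from one molecule and end as more than one; the two are paired because their electronic barriers lie within 5.0 kcal/mol, their heavy atoms within three, they share no molecule and are not of one class. In electronic energy the two barriers lie within 1.0 kcal/mol of each other; in free energy (low modes after Grimme, 1 M) the first reaction's is the higher by 2.6 kcal/mol. Zero-point energy gives +2.1, the step to enthalpy +0.2, the step to free energy -1.2 and the last step +0.6 kcal/mol to the first reaction's barrier less the second's: in sum +1.7 kcal/mol, from +0.9 kcal/mol in electronic energy to +2.6 kcal/mol in free energy (low modes after Grimme, 1 M); a plus raises the first reaction's barrier against the second's. No other step moves the gap as far as zero-point energy does; among pairs of this kind (a hydrogen at the changing bonds in one reaction alone; both from one molecule to more than one) drawn as this one is, computed alike, in which one step leads at all, it is that step in 81 of every 100; zero-point energy and the step to free energy pull against each other. Zero-point energy shifts the second reaction's barrier by -4.7 and the first reaction's by -2.6 kcal/mol; 2.1 kcal/mol lies between the two steps, and the lower one is the second reaction's.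

C6-H6 sits on the methyl group at the open end of the propyl chain, three carbons along from N9. Across both reactions, the first reaction has ten modes above 2,500 cm-1 in the reactant and ten at the saddle point; the second has eleven and ten; in both the first count equals the number of bonds to hydrogen atoms; the second reaction has one such mode fewer at its saddle point and one bond to hydrogen that breaks, C6-H6; the first reaction has none fewer and none that breaks. Sorted into the stretches of bonds to hydrogen and everything else, the first reaction's zero-point step has -0.8 from the modes above 2,500 cm-1 and -1.8 kcal/mol from all other modes together, the second's -3.5 and -1.2 kcal/mol: the part of the modes above 2,500 cm-1 is the lower in the second reaction, by 2.7 kcal/mol. Returning to the amide and the amidine, in this pair, as in 82 of 100 of its kind, the lower zero-point step is that of the reaction with a hydrogen among the atoms whose bonds form or break; here every pair of the kind is counted, whichever step leads, and only the two zero-point steps are compared. The modes above 2,500 cm-1 are the stretches of the bonds to hydrogen; in the second reaction the hydrogen whose bond breaks has no such stretch at the saddle point, and that stretch's zero-point energy comes off the barrier; of the 2.7 kcal/mol that the modes above 2,500 cm-1 put between the two zero-point steps, all other modes together take back 0.6 kcal/mol.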